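`C=C/[CH:8]=[CH:2]\[CH:5]=[CH:3]/[CH2:4]C(C)(C)C`

As drawn, the tert-butyl member and the 3-furyl member differ in one group, the one on C4, the carbon that carries H4: `C=C/[CH:8]=[CH:2]\[CH:5]=[CH:3]/[CH2:4]C(C)(C)C>>C=C[CH2:8]/[CH:2]=[CH:5]\[CH:3]=[CH:4]\C(C)(C)C` for the first and `C=C/[CH:8]=[CH:2]\[CH:5]=[CH:3]/[CH2:4]c1ccoc1>>C=C[CH2:8]/[CH:2]=[CH:5]\[CH:3]=[CH:4]\c1ccoc1` for the second. The tert-butyl group joins C4 through a carbon bearing three methyl groups. The 3-furyl group joins it through a ring carbon that has no bond to the ring oxygen. The varied group thus stands on an atom that loses a bond, with H4-C4 breaking and H4-C8 forming. Three chain atoms, C3, C5 and C2, lie between C4 and C8. Along this stretch C4-C3 rises to a double bond, C3-C5 drops to a single bond, C5-C2 rises to a double bond and C2-C8 drops to a single bond. The vinyl end beyond C8 is drawn alike on both sides.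

The forecaster reasoned that C4 would change from a saturated, tetrahedral centre toward a planar, conjugated one. The forecaster argued that a group able to share electron density with the emerging pi system should stabilise the transition state relative to the reactant. The forecaster expected the 3-furyl ring to conjugate with the developing double bond between C4 and C3. The tert-butyl group was thought to offer no pi system of its own. The forecaster concluded that the 3-furyl member would have the lower barrier, and it also guessed a figure for the gap.

What follows is electronic energy at ωB97M-V/def2-TZVP on geometries from B3LYP-D3(BJ)/def2-SVP in the gas phase, with each barrier counted from the reactant at its lowest located minimum, wherever nothing else is named. The blind forecast that the 3-furyl member would have the lower barrier holds: the barrier in electronic energy above the reactant at its lowest located minimum at ωB97M-V/def2-TZVP//B3LYP-D3(BJ)/def2-SVP in the gas phase for the tert-butyl member, 42.2 kcal/mol, is higher than that for the 3-furyl member, 39.6 kcal/mol. On the size of the gap, the blind forecast of 2.5 kcal/mol for the gap by which the 3-furyl member would lie below the other, both barriers taken in electronic energy above the reactant at its lowest located minimum at ωB97M-V/def2-TZVP//B3LYP-D3(BJ)/def2-SVP in the gas phase, came out 0.1 kcal/mol too small, which counts as a hit. The barrier in electronic energy above the reactant at its lowest located minimum at ωB97M-V/def2-TZVP//B3LYP-D3(BJ)/def2-SVP in the gas phase of the tert-butyl member lies 2.6 kcal/mol above that of the 3-furyl member.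

The transition states come next. By bond order is meant the Wiberg bond order in the IAO basis, by charge the IAO charge, at B3LYP-D3(BJ)/def2-SVP. How far has H4-C4 come in each member, then H4-C8, and what charge sits on H4, C4 and C8? The two members are about the same in the share of its change in bond order that H4-C8 has made, the share of its change in bond order that H4-C4 has made, the charge on H4, the charge on C4 and the charge on C8, all at the transition state. As for the place of the saddle point on the path, the transition state is central in both members.

The step ends at `C=C[CH2:8]/[CH:2]=[CH:5]\[CH:3]=[CH:4]\C(C)(C)C` for the tert-butyl member and at `C=C[CH2:8]/[CH:2]=[CH:5]\[CH:3]=[CH:4]\c1ccoc1` for the 3-furyl member, with the group now on a carbon of the new C4-C3 double bond. For these two end points, the reaction energy in electronic energy between the reactant and the product, each at its lowest located minimum at ωB97M-V/def2-TZVP//B3LYP-D3(BJ)/def2-SVP in the gas phase for the 3-furyl member, -0.3 kcal/mol, is lower than that for the tert-butyl member, 3.3 kcal/mol.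

The comparison closes with a second pair of barriers, in which the barrier in electronic energy above the reactant at its lowest located minimum at B3LYP-D3(BJ)/def2-SVP in the gas phase for the tert-butyl member, 40.2 kcal/mol, is higher than that for the 3-furyl member, 36.4 kcal/mol.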